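`N[CH2:1][N:4]=[C:3]=O`

A: C1-H1 breaks and C3-H1 forms, so H1 has to pass from C1 to C3. The reaction as drawn is `N[CH2:1][N:4]=[C:3]=O>>N/[CH:1]=[N:4]/[CH:3]=O`.

B: Those are the two bonds to hydrogen. What happens to the heavy atoms between them?

A: C1-N4 rises to a double bond and N4-C3 drops to a single bond. The amino group stands on C1 on both sides, and the oxygen stands on C3 on both sides.

B: What shape do the reacting atoms take at the saddle point?

A: At the saddle point they form a ring of four atoms: C1, N4, C3 and H1.

B: Where was that geometry found?

A: The saddle point and the minima on both sides were optimised at B3LYP-D3(BJ)/def2-SVP in the gas phase. Every other level here is a single point on those geometries.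

B: Then three questions stay open. How far does each level shift the barrier from the level of the geometry? How high is the barrier at each level? And what happens to the reaction energy?

A: One convention comes before any energy. Energies are given in electronic energy at B3LYP-D3(BJ)/def2-SVP in the gas phase, unless something else is named, and a barrier is counted from the minimum at the reactant end of the path.

B: Take the shifts before the barriers. What does the dispersion term do at the level of the geometry?

A: At B3LYP-D3(BJ)/def2-SVP, in electronic energy, the D3(BJ) dispersion term moves the barrier, counted from the minimum at the reactant end of the path, by 0.3 kcal/mol, which counts as about the same.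

B: Now the first of the other levels, on the same geometries. What does it do to the barrier?

A: Set against B3LYP-D3(BJ)/def2-SVP, M06-2X/def2-TZVP//B3LYP-D3(BJ)/def2-SVP raises the barrier, counted from the minimum at the reactant end of the path, by 3.3 kcal/mol, both in electronic energy in the gas phase.

B: And the next one?

A: Set against B3LYP-D3(BJ)/def2-SVP, ωB97M-V/def2-TZVP//B3LYP-D3(BJ)/def2-SVP raises the barrier, counted from the minimum at the reactant end of the path, by 1.4 kcal/mol, both in electronic energy in the gas phase.

B: Now the barriers themselves, in the same order. What stands at the level of the geometry?

A: The passage of H1 meets a barrier in electronic energy above the minimum at the reactant end of the path at B3LYP-D3(BJ)/def2-SVP in the gas phase that comes to 56.3 kcal/mol.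

B: And with the dispersion term taken out?

A: That single point has a barrier in electronic energy above the minimum at the reactant end of the path at B3LYP/def2-SVP//B3LYP-D3(BJ)/def2-SVP in the gas phase that comes to 56.5 kcal/mol.

B: The other two?

A: Next comes a barrier in electronic energy above the minimum at the reactant end of the path at M06-2X/def2-TZVP//B3LYP-D3(BJ)/def2-SVP in the gas phase that comes to 59.6 kcal/mol. Then comes a barrier in electronic energy above the minimum at the reactant end of the path at ωB97M-V/def2-TZVP//B3LYP-D3(BJ)/def2-SVP in the gas phase that comes to 57.7 kcal/mol.

B: That leaves the two ends of the path, with H1 on C1 at one end and on C3 at the other. What separates them?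

A: The step has a reaction energy of -0.4 kcal/mol in electronic energy between the minima at the two ends of the path at B3LYP-D3(BJ)/def2-SVP in the gas phase. Beside it stands a reaction energy of -0.4 kcal/mol in electronic energy between the minima at the two ends of the path at B3LYP/def2-SVP//B3LYP-D3(BJ)/def2-SVP in the gas phase.

B: And the remaining two levels?

A: Next comes a reaction energy of 1.4 kcal/mol in electronic energy between the minima at the two ends of the path at M06-2X/def2-TZVP//B3LYP-D3(BJ)/def2-SVP in the gas phase, and then a reaction energy of 0.4 kcal/mol in electronic energy between the minima at the two ends of the path at ωB97M-V/def2-TZVP//B3LYP-D3(BJ)/def2-SVP in the gas phase.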